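`c1c(NC([CH2:5][S:6][c:11]2[n:2]c[cH:7][n:1]2-[c:3]2[c:4]3[cH:9]cccc3cc[cH:10]2)=O)c(ccc1)Br`

The moving part is the N1-C3 bond, the link between an imidazole ring and a naphthalene ring in this molecule: `c1c(NC([CH2:5][S:6][c:11]2[n:2]c[cH:7][n:1]2-[c:3]2[c:4]3[cH:9]cccc3cc[cH:10]2)=O)c(ccc1)Br`. What happens here is a biaryl-type turn through the plane. The imidazole ring runs from N1 through C7, an unlabelled carbon, N2 and C11 back to N1, and N2 carries no substituent. The neural network potential OrbMol v2 provided both energies and geometries. Around N1-C3, C4 belongs to a fused ring, C10 bears a hydrogen, C11 bears a sulfur substituent and C7 bears a hydrogen. The hydrogen H7 sits on C7 and H10 sits on C10, while H9 sits in the neighbouring naphthalene ring, on the carbon attached to the fusion carbon C4. From S6 the chain continues through C5 to an amide carbonyl, and the amide nitrogen holds a phenyl ring with bromine on the carbon beside the point of attachment. In the flat form C11 lines up with C10, and C7 with C4.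

The drawing leaves several questions open. How far does the twist between the rings travel from one minimum to the other? Does N1-C3 stretch on the way, and does the angle at N1 open? Which atoms meet on each edge at the top of the barrier? Does the sulfur arm stay still while the rings pass? What does the passage cost, and how do the two minima compare?

The first answer concerns the two rings as whole units. The twist of one ring against the other moves from about 85° through 9° at the top of the barrier to about 70°. At the top of the barrier the torsion C11-N1-C3-C4 comes to 166°. The atoms around N1 answer the second question. N1-C3 is 1.43 Å in the starting form, 1.45 Å at the top of the barrier and 1.43 Å in the final form. The angle C7-N1-C3 passes from 127° through 127° at the top of the barrier to 126°. Each edge then has its own pair of atoms. On the edge where C11 faces C10, the closest contact at the top of the barrier is S6···H10 at 2.33 Å. On the edge where C7 faces C4, the closest contact at the top of the barrier is H7···H9 at 1.63 Å. The chain on C11 takes part in the motion. S6-C11 turns as well on the way, and the torsion C5-S6-C11-N2 is 73° at the top of the barrier. The potential was fitted to ωB97M-V in def2-TZVPD. The energies come last, taken along the same path. Counting starts at the first minimum, in gas-phase electronic energy. The turn faces a barrier of 20.7 kcal/mol. The path started from a single starting conformer. The second minimum sits 2.7 kcal/mol above the first, leaving 18.0 kcal/mol for the reverse step. Only this passage was computed, not the one that brings C11 past C4.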